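Which bonds have to be made and broken in `CC(C)(C)[N+:4](=[CH2:9])[O-:2].Cl[C:3]#[CH:7]>>CC(C)(C)[N:4]1[CH2:9][C:3](Cl)=[CH:7][O:2]1`, and what does its barrier come to in two kinds of calculation?

As drawn, from left to right, this step is a 1,3-dipolar cycloaddition of a nitrone to an alkyne.

Two bonds have to be made, C9-C3 and O2-C7, and no bond is broken outright. Of the bonds already in place, C9-N4 drops to a single bond and C3-C7 drops to a double bond.

Now take the two molecules in turn. The nitrone `[CH2:9]=[N+:4]([O-:2])C(C)(C)C` has three groups on its nitrogen, N4: the methylene carbon C9, joined to it by the double bond; the oxygen O2, joined by a bond drawn single; and a tert-butyl group. N4 carries the formal positive charge, O2 carries the formal negative charge, and C9 bears two hydrogens. The alkyne `[CH:7]#[C:3]Cl` has two carbons joined by the triple bond, and its two ends carry different atoms: C3 bears the chlorine and C7 bears a hydrogen.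

The reacting ends of the nitrone are therefore C9 and O2, with N4 between them, and those of the alkyne are C3 and C7. As drawn, C9 pairs with the chlorine-bearing carbon C3, and O2 pairs with the hydrogen-bearing carbon C7. N4-O2 is drawn single on both sides of the arrow.

The product `CC(C)(C)[N:4]1[CH2:9][C:3](Cl)=[CH:7][O:2]1` is a five-membered ring of N4, C9, C3, C7 and O2 with the formal charges gone. Its ring double bond lies between C3, which keeps the chlorine, and C7, which keeps its hydrogen, and N4 keeps the tert-butyl group.

Barriers from the separated molecules, in electronic energy, in the gas phase, on geometries optimised at B3LYP-D3(BJ)/def2-SVP. This step's barrier reads 14.8 kcal/mol at B3LYP/def2-SVP and 8.2 kcal/mol at B3LYP-D3(BJ)/def2-SVP, a move by -6.6 kcal/mol. Eight of ten of the 194 steps of its class computed alike show a move between -9.1 kcal/mol and -6.1 kcal/mol, with a median of -7.7 kcal/mol: this step lies inside that span. Add the class's median to a barrier at B3LYP/def2-SVP: in eight of ten or more of these steps the sum lay within 1.6 kcal/mol of the barrier at B3LYP-D3(BJ)/def2-SVP; on a next step of the class allow for as much. For this step the sum is 7.1 kcal/mol and the barrier at B3LYP-D3(BJ)/def2-SVP 8.2 kcal/mol: 1.1 kcal/mol apart, within the allowance; without the median added the miss is 6.6 kcal/mol; this step is one of the 194 steps counted.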